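`Fc1ccccc1[C:5]#[N+:8][S-:2].OC[C:4]#[CH:7]`

Two bonds have to be made, C5-C4 and S2-C7, and no bond has to be broken outright in `Fc1ccccc1[C:5]#[N+:8][S-:2].OC[C:4]#[CH:7]>>OC[c:4]1[c:5](-c2ccccc2F)[n:8][s:2][cH:7]1`. As drawn, from left to right, this step is a 1,3-dipolar cycloaddition of a nitrile sulfide to an alkyne. The nitrile sulfide `Fc1ccccc1[C:5]#[N+:8][S-:2]` holds the atoms C5, N8 and S2 in a chain: C5 is triply bonded to N8, and N8 is singly bonded to S2. N8 bears a formal positive charge and S2 a formal negative charge. C5 has one further neighbour, a phenyl ring with a fluorine atom on the ring carbon next to the point of attachment. The alkyne `[CH:7]#[C:4]CO` is propargyl alcohol: C4 is triply bonded to C7, C7 bears one hydrogen atom, and C4 bears a hydroxymethyl group. The new bonds join the ends of the chain to the two alkyne carbons: C5, the carbon with the fluorophenyl ring, is joined to C4, the carbon with the hydroxymethyl group, and S2 is joined to C7, the carbon with the hydrogen atom. The two triple bonds remain as links between the same atoms: in a Kekulé drawing of the product, C5-N8 and C4-C7 are double bonds. The product `OC[c:4]1[cH:7][s:2][n:8][c:5]1-c1ccccc1F` is an isothiazole, a new five-membered ring of three carbon atoms, one nitrogen atom and one sulfur atom, with the nitrogen and sulfur atoms as neighbours. C5 now bears the fluorophenyl ring, C4 the hydroxymethyl group and C7 its hydrogen atom, and the formal charges on N8 and S2 are gone. B3LYP-D3(BJ)/def2-SVP, gas phase, for energies, geometries and harmonic frequencies alike; in this class two molecules meet at the saddle point, and both barriers count from the separated molecules. The energy that vibrations keep at absolute zero, the zero-point energy, differs between starting point and saddle point: that difference is added. The barrier goes from 6.4 kcal/mol in electronic energy to 7.1 kcal/mol with zero-point energy: by +0.7 kcal/mol. 337 reactions of the class are counted: their median correction is +0.5 kcal/mol, and four of five run from +0.3 kcal/mol to +0.8 kcal/mol. Among these reactions a correction of +0.5 kcal/mol brought the electronic barrier to the one with zero-point energy, within a margin of 0.3 kcal/mol, in at least four cases in five. Here: 6.4 kcal/mol plus 0.5 kcal/mol makes 6.9 kcal/mol, against 7.1 kcal/mol computed: 0.2 kcal/mol apart, inside the margin.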